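How does the step `CC(C)(C)C[S:6][O:8][CH2:9][C:7]#[C:4]C(F)(F)F>>CC(C)(C)C[S@@:6](=[O:8])[C:4](C(F)(F)F)=[C:7]=[CH2:9]` run, and how high is its barrier?

Start with the bonds that have to be made and broken: C4-S6 forms and C9-O8 breaks. That is one new bond and one lost bond as drawn, and the three other changes in this step are changes of bond order.

Let us walk along the reactant to see where these atoms stand. S6 carries the neopentyl group and a single bond to O8. O8 is joined to C9, a methylene carbon, and C9 is joined to C7. C7 and C4 share the triple bond, and C4 carries the trifluoromethyl group. So the sulfur and the outer alkyne carbon are the two ends of a chain of five atoms: S6, O8, C9, C7 and C4.

Now walk along the product. S6 keeps the neopentyl group, and as drawn it has a double bond to O8 and a single bond to C4. C4 keeps the trifluoromethyl group and has a double bond to C7, and C7 has a double bond to C9, which is a methylene end. That is an allene: three carbons in a row, joined by two double bonds. The carbons keep their sequence, C9, C7, C4. The sulfur-oxygen unit is attached through O8 at C9 in the reactant and through S6 at C4 in the product, at the other end of that carbon stretch.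

Bond by bond, C7-C9 rises to a double bond and O8-S6 rises to a double bond. C4-C7, a triple bond in the reactant, is a double bond in the product. All five changes belong to the same step, with one saddle point between reactant and product. At that saddle point the reacting atoms form a ring of five atoms.

Each number in a solvent rests on single points at the gas-phase geometries, in electronic energy at B3LYP-D3(BJ)/def2-SVP, and is set against the gas phase; the barrier is counted from the minimum at the reactant end of the path; up to 0.5 kcal/mol counts as about the same.

The calculation finds a barrier of 19.0 kcal/mol in the gas phase.

Acetonitrile lowers the barrier by 1.7 kcal/mol in the conductor-like model and lowers it by 1.7 kcal/mol in SMD.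

Toluene lowers the barrier by 0.9 kcal/mol in the conductor-like model and lowers it by 0.7 kcal/mol in SMD.

In the conductor-like model the barrier comes out 0.8 kcal/mol lower in acetonitrile than in toluene.

The charges are IAO charges.

The labelled atoms are the sulfur S6, the oxygen O8, the methylene carbon C9 and the two alkyne carbons C7 and C4 as drawn: C4-S6 forms, C9-O8 breaks, C7-C9 and O8-S6 each rise to a double bond, and C4-C7 goes from a triple to a double bond.

Signs aside, the labelled atoms bear 0.92 e more charge at the transition state than at the reactant end of the path.

Of every 100 steps computed alike whose labelled atoms bear over 0.10 e more charge, signs aside, at the transition state, acetonitrile in the conductor-like model lowers the barrier in 62, leaves it about the same in 21 and raises it in 17: this step is one of the 62 with the lower barrier; in SMD acetonitrile lowers this step's barrier.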